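How high is the barrier of this step, and what value does it take at each level of the calculation? In `C=CC[N:6]=[N+:3]=[N-:8].C1COC([C:1]#[CH:7])O1>>C=CC[n:6]1[n:3][n:8][c:1](C2OCCO2)[cH:7]1`, N6 of the azide carries an allyl group, N3 is the central nitrogen and N8 the terminal one. The alkyne has a hydrogen on C7, and C1 carries a five-membered ring with two oxygens, bound through the ring carbon that stands between them. Two bonds must form, N6-C7 and N8-C1. C7 is joined to C1 and N6 to N8 through N3, so a ring closes across the azide and the alkyne.

The step drawn here, read from left to right, is a 1,3-dipolar cycloaddition of an azide to an alkyne.

From the structures one would expect the allyl group on N6 neither to donate nor to withdraw strongly. The forecaster reasoned that the ring on C1 would activate the triple bond only weakly because its carbon would withdraw mildly through the oxygens and would lack conjugation with the alkyne. The forecaster thought the azide a poor dipole and the alkyne a poor dipolarophile. It concluded that the barrier would be the usual one of an uncatalysed azide and alkyne pair. The reaction energy should be strongly negative, since two pi bonds would be traded for two sigma bonds and a triazole ring would be created.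

The height of the saddle point is a question for the calculation, and any answer needs its convention. Here the level is ωB97M-V/def2-TZVP//B3LYP-D3(BJ)/def2-SVP in the gas phase, energies are told in electronic energy and a barrier is measured from the complex of the two partners, save where something else is named. The calculation gives a 21.9 kcal/mol barrier in electronic energy above the complex of the two partners at ωB97M-V/def2-TZVP//B3LYP-D3(BJ)/def2-SVP in the gas phase. The blind forecast of 25.5 kcal/mol for the barrier in electronic energy above the complex of the two partners at ωB97M-V/def2-TZVP//B3LYP-D3(BJ)/def2-SVP in the gas phase lies 3.6 kcal/mol over the calculated value.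

The next question is what the barrier becomes when the structures stay and only the energy evaluation changes. With the saddle point and the minima on both sides kept as optimised at B3LYP-D3(BJ)/def2-SVP, the barrier in electronic energy above the complex of the two partners in the gas phase comes to 18.5 kcal/mol at B3LYP-D3(BJ)/def2-SVP, 21.2 kcal/mol at M06-2X/6-31G(d), 24.0 kcal/mol at M06-2X/def2-TZVP, 19.0 kcal/mol at PBE0-D3(BJ)/def2-TZVP and 21.9 kcal/mol at ωB97M-V/def2-TZVP. Taking the shifts one at a time, from B3LYP-D3(BJ)/def2-SVP to M06-2X/6-31G(d)//B3LYP-D3(BJ)/def2-SVP the barrier, counted from the complex of the two partners, rises by 2.7 kcal/mol; both barriers are in electronic energy in the gas phase. Next in line, from B3LYP-D3(BJ)/def2-SVP to M06-2X/def2-TZVP//B3LYP-D3(BJ)/def2-SVP the barrier, counted from the complex of the two partners, rises by 5.5 kcal/mol; both barriers are in electronic energy in the gas phase. Finally, from B3LYP-D3(BJ)/def2-SVP to PBE0-D3(BJ)/def2-TZVP//B3LYP-D3(BJ)/def2-SVP the barrier, counted from the complex of the two partners, moves by 0.5 kcal/mol: the two values count as about the same; both barriers are in electronic energy in the gas phase.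

Beyond the saddle point, the step leads to the triazole `C=CCn1cc(C2OCCO2)nn1`. One value is a reaction energy that comes to -72.1 kcal/mol in electronic energy between the minima at the two ends of the path at B3LYP-D3(BJ)/def2-SVP in the gas phase. The other is a reaction energy that comes to -74.0 kcal/mol in electronic energy between the minima at the two ends of the path at ωB97M-V/def2-TZVP//B3LYP-D3(BJ)/def2-SVP in the gas phase. The blind forecast of -56.0 kcal/mol for the reaction energy in electronic energy between the minima at the two ends of the path at ωB97M-V/def2-TZVP//B3LYP-D3(BJ)/def2-SVP in the gas phase lies 18.0 kcal/mol over the calculated value.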